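`CC[C@:6]1(F)[CH:7]=[CH:4][C:2]1=O>>CC/[C:6](F)=[CH:7]\[CH:4]=[C:2]=O`

`O=[C:2]1[CH:4]=[CH:7][C@:6]1(F)c1ccncc1>>O=[C:2]=[CH:4]/[CH:7]=[C:6](/F)c1ccncc1`

The pair shown is made of two reactions of a single class: from left to right as drawn, an electrocyclic ring opening of a cyclobutenone to a vinylketene each time.

The same skeleton stands in both reactions, and the same bonds change in each. On the left-hand side of the ethyl member and of the 4-pyridyl member stands a four-membered ring: a carbonyl carbon, two alkene carbons, and a ring carbon that carries fluorine and the group that varies. On the right-hand side, those four carbons form an open chain with the carbonyl oxygen at one end.

By the labels, the C2-C6 bond closes the ring on the left-hand side and is gone on the right-hand side. C4-C7 drops to a single bond. C7-C6 rises to a double bond, and C2-C4 rises to a double bond, which leaves C2 doubly bonded to both C4 and its oxygen.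

The one change from member to member is the group on C6: an ethyl group in the ethyl member, and in the 4-pyridyl member a pyridine ring joined through the carbon opposite its nitrogen. On the left-hand side this group sits on C6, an end of the bond that is gone. On the right-hand side it sits on the same atom, now an end of the C7-C6 double bond.

Either member's reaction energy is a difference between the reactant and the product, each at its lowest located minimum: right-hand side less left-hand side; a difference of 1.0 kcal/mol or less is too close to call; above that, the lower reaction energy is the more negative or less positive one; only the medium changes; the reaction energies stay electronic and at B3LYP-D3(BJ)/def2-SVP; in the solvent model no structure is relaxed again: reactants and products stand as optimised in the gas phase.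

The ethyl member has a reaction energy of -6.8 kcal/mol in the gas phase, the 4-pyridyl member one of -9.7 kcal/mol: a difference of 2.9 kcal/mol, and the 4-pyridyl member lies lower.

Taken in a conductor-like polarizable continuum model of acetonitrile, the reaction energy is -5.0 kcal/mol in the ethyl member's case and -7.7 kcal/mol in the 4-pyridyl member's; the 4-pyridyl member's reaction energy is the lower of the two, by 2.7 kcal/mol.

The difference, the 4-pyridyl member's reaction energy less the ethyl member's, is itself a reaction energy: that of a formal exchange, the 4-pyridyl member's reaction run forwards and the ethyl member's run backwards.

On going from the gas phase to the conductor-like model of acetonitrile the reaction energy of the ethyl member shifts by +1.8 kcal/mol, the one of the 4-pyridyl member by +2.0 kcal/mol; the difference was -2.9 kcal/mol and becomes -2.7 kcal/mol: a change of 0.2 kcal/mol.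

From 256 reactions of this class 275 pairs were formed and counted: the median sizes are 1.8 kcal/mol for the shift of a reaction energy and 0.5 kcal/mol for the change of a difference; in eight pairs out of ten the change stays at 1.0 kcal/mol or less; a lower member can be named in the gas phase in 198 pairs: in the conductor-like model of acetonitrile the same member is lower in 184, the other in none, and the call is too close in 14; that count includes this pair.

For a pair of the class that was not counted, the difference in the gas phase is kept as the estimate in the conductor-like model of acetonitrile, with 1.0 kcal/mol either way covering eight cases out of ten; the lower member stays the lower in 184 of 198 pairs that can be ranked; single reaction energies are shifted at least twice as much, 1.8 kcal/mol against 0.5 kcal/mol in the median; the 1.0 kcal/mol reflects how the differences scatter, not how accurate the continuum model is.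

This pair: a change of 0.2 kcal/mol in the difference, within the 1.0 kcal/mol that covers eight pairs in ten; and the 4-pyridyl member keeps the lower reaction energy from the gas phase to the conductor-like model of acetonitrile.

How often such an estimate holds was counted on some computed cases of the class; for further cases it may hold less often.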